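`C[C@@H:2](c1ccc([N+](=O)[O-])cc1)[CH2:6][O:1][CH:7]=[O:4]>>C[C:2](c1ccc([N+](=O)[O-])cc1)=[CH2:6].[O:1]=[CH:7][OH:4]`

`C[C@H:2](C(F)(F)F)[CH2:6][O:1][CH:7]=[O:4]>>C[C:2](C(F)(F)F)=[CH2:6].[O:1]=[CH:7][OH:4]`

The pair shown is made of two reactions of a single class: each time, from left to right as drawn, an ester pyrolysis (syn elimination of an acid from a carboxylic or carbonic ester).

Both reactions have the same reacting atoms. On each left-hand side stands one molecule, a formate ester: the methylene carbon C6 is bonded to the ester oxygen O1, O1 to the formyl carbon C7, and C7 to the carbonyl oxygen O4 by a double bond. C6 is bonded to C2, which carries a methyl group and the hydrogen H2. On each right-hand side stand two molecules: an alkene, which holds C2 and C6, and formic acid, which holds O1, C7, O4 and H2. H2-O4 forms. H2-C2 breaks, and C6-O1 breaks. C2-C6 rises to a double bond. O1-C7 rises to a double bond. C7-O4 drops to a single bond. The one group that is changed is the remaining substituent on C2: the 4-nitrophenyl member carries a 4-nitrophenyl group there, bonded through a ring carbon, and the trifluoromethyl member carries a trifluoromethyl group, bonded through its carbon. On each side of both reactions, this group is bonded directly to C2, one of the atoms whose bonds change. None of the bonds within the group is among the bonds that form or break.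

The reaction energies compared are electronic ones, from the single level B3LYP-D3(BJ)/def2-SVP; structures are not part of the comparison: reactants and products are the gas-phase ones in both media; both reaction energies are defined alike: the difference between the separate, relaxed molecules of the two sides, with the left-hand side subtracted; reaction energies are ranked with their signs, the more negative being the lower, and not ranked at 1.0 kcal/mol or less apart.

In the gas phase, 16.4 kcal/mol is computed as the reaction energy of the 4-nitrophenyl member, 19.9 kcal/mol as that of the trifluoromethyl member: a difference of 3.5 kcal/mol, and the 4-nitrophenyl member lies lower.

For the reaction energy in a conductor-like polarizable continuum model of toluene the calculation returns 14.9 kcal/mol for the 4-nitrophenyl member and 18.4 kcal/mol for the trifluoromethyl member; the two differ by 3.5 kcal/mol, with the 4-nitrophenyl member the lower.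

On paper, the trifluoromethyl member's reaction forwards and the 4-nitrophenyl member's backwards add up to an exchange, whose energy is the trifluoromethyl member's reaction energy less the 4-nitrophenyl member's.

As the medium changes, the 4-nitrophenyl member's reaction energy shifts by -1.5 kcal/mol, the trifluoromethyl member's by -1.5 kcal/mol; the difference is +3.5 kcal/mol both times: unchanged to the tenth.

For this class the count runs over 204 pairs, which draw on 220 reactions: this change of medium shifts a reaction energy by 1.7 kcal/mol and the difference within a pair by 0.2 kcal/mol, median sizes; in eight pairs out of ten the difference changes by at most 0.4 kcal/mol; 128 pairs can be ranked in the gas phase, and in the conductor-like model of toluene the ranking is unchanged in 124, reversed in none and lost, as too close, in 4; this pair was itself counted for the class.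

If a further pair from the class is to be judged, the difference in the conductor-like model of toluene can be put equal to the one in the gas phase, a rule that is off by 0.4 kcal/mol or less eight times out of ten; of the 128 ranked pairs the ranking survives in 124; one reaction energy alone shifts by 1.7 kcal/mol in the median, at least double the 0.2 kcal/mol of a difference; the 0.4 kcal/mol reflects how the differences scatter, not how accurate the continuum model is.

In this pair the difference is the same to the tenth at both settings, within the rule's 0.4 kcal/mol; in the gas phase as in the conductor-like model of toluene, the lower reaction energy belongs to the 4-nitrophenyl member.

How often such an estimate holds was counted on some computed cases of the class; for further cases it may hold less often.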